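`CC(=O)[N-:4]/[N+:7](C)=[N:1]/C.c1ccc([C:2]#[CH:8])nc1>>CC(=O)[N:4]1[N:7](C)[N:1](C)[CH:8]=[C:2]1c1ccccn1`

`CC(=O)[N-:4]/[N+:7](C)=[N:1]/C.c1cncc([C:2]#[CH:8])c1>>CC(=O)[N:4]1[N:7](C)[N:1](C)[CH:8]=[C:2]1c1cccnc1`

Read from left to right, both reactions drawn here are of one class: each is a 1,3-dipolar cycloaddition of an azimine to an alkyne.

The single change between the two drawings is where the pyridine ring is attached: in the 2-pyridyl member the alkyne carbon C2 is bonded to the ring carbon next to the ring nitrogen, and in the 3-pyridyl member C2 is bonded to a ring carbon with one carbon between it and the ring nitrogen. The azimine is identical in both reactions. It is an open chain of three nitrogens, N4, N7 and N1. N4 carries the acetyl group and the formal negative charge, N7 carries a methyl group and the formal positive charge, and N1 carries the other methyl group and is double-bonded to N7. The alkyne is a pyridine bearing an ethynyl group: C2 is triple-bonded to C8, and C8 carries a hydrogen. In both members two bonds form, N1-C8 and N4-C2. N1-N7 drops to a single bond, and C8-C2 drops to a double bond. The pyridyl group sits directly on C2, one of the two alkyne carbons that takes a new bond. Each product is a neutral five-membered ring of N4, N7, N1, C8 and C2, with the acetyl group on N4, methyl groups on N7 and N1, the hydrogen on C8 and the pyridyl group on C2.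

The energies in both media rest on the geometries optimised in the gas phase; a barrier means, for both members, the height above the separated molecules; which barrier is the lower is said only for gaps over 1.0 kcal/mol; the numbers compared are electronic energies at B3LYP-D3(BJ)/def2-SVP.

In the gas phase the calculation gives 4.2 kcal/mol for the 2-pyridyl member and 5.9 kcal/mol for the 3-pyridyl member: the 2-pyridyl member has the lower one, by 1.7 kcal/mol.

The 2-pyridyl member comes to a barrier of 6.7 kcal/mol in a conductor-like polarizable continuum model of toluene, the 3-pyridyl member to one of 7.9 kcal/mol: the 2-pyridyl member has the lower one, by 1.2 kcal/mol.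

Set against the gas phase, the conductor-like model of toluene moves the 2-pyridyl member's barrier by +2.5 kcal/mol and the 3-pyridyl member's by +2.0 kcal/mol; the gap between the two, counted as the 3-pyridyl member's barrier less the 2-pyridyl member's, changes from +1.7 kcal/mol to +1.2 kcal/mol, by 0.5 kcal/mol.

For the 532 pairs counted in this class, which 359 reactions make up, the median size of a barrier's move is 2.0 kcal/mol, that of a gap's move 0.6 kcal/mol; 1.2 kcal/mol or less holds for eight of ten gaps; 355 of the pairs have a gap that is called in the gas phase: in the conductor-like model of toluene the order is kept in 325 of these, turned round in 2 and too close to call in 28; this pair is one of those counted.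

For a further pair of this class, the gap in the conductor-like model of toluene is usually found within 1.2 kcal/mol of the gap in the gas phase; a single barrier is another matter: its median move, 2.0 kcal/mol, is at least twice the gap's, 0.6 kcal/mol; these numbers leave aside how near the continuum model comes to the truth.

The gap of this pair moves by 0.5 kcal/mol, which lies within the 1.2 kcal/mol of eight in ten; the order of the two holds, with the 2-pyridyl member the lower in the gas phase as in the conductor-like model of toluene.

How often such an estimate holds was counted on some computed cases of the class; for further cases it may hold less often.

On the same geometries the more reliable ωB97M-V/def2-TZVP gives gas-phase barriers of 12.3 kcal/mol for the 2-pyridyl member and 14.5 kcal/mol for the 3-pyridyl member.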